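Look at the left side of `COCC[S:3]C.CC(=O)[CH2:5][Br:1]>>COCC[S@+:3](C)[CH2:5]C(C)=O.[Br-:1]` and read what is drawn. S3 in the sulfide carries a methyl group and a methoxyethyl chain. C5 is a methylene group: it bears Br1 and sits next to the carbonyl carbon of a ketone. What must change? The S3-C5 bond forms and the C5-Br1 bond breaks, so the right side holds a positive sulfur and a bromide anion. As drawn, from left to right, this step is a bimolecular alkylation of a sulfide by an alkyl halide to a sulfonium salt.

How hard should that be? From the structures one would expect the carbonyl beside C5 to ease the attack on that carbon. The forecaster reasoned that bromide would leave readily. It expected a barrier below that of a plain primary alkyl bromide. And the energy of the whole step? The forecaster judged the new S3-C5 bond weaker than C5-Br1. The forecaster thought that the sulfonium ion would be an energetic species. It assumed that the medium would only partly offset the new charges. It concluded that the reaction energy should therefore lie slightly below neutral, a faulty inference, since those assumptions on their own point uphill.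

Before we count anything, note that the level is ωB97M-V/def2-TZVP//B3LYP-D3(BJ)/ma-def2-SVP (with p functions on hydrogen) in a conductor-like polarizable continuum model of acetonitrile and the energies are given in electronic energy, unless something else is named; a barrier is counted from the separated molecules; the geometries were optimised in that medium too. What do you get for the climb to the saddle point? The calculation finds a barrier in electronic energy above the separated molecules at ωB97M-V/def2-TZVP//B3LYP-D3(BJ)/ma-def2-SVP (with p functions on hydrogen) in a conductor-like polarizable continuum model of acetonitrile that comes to 13.4 kcal/mol. The blind forecast of 14.0 kcal/mol for the barrier in electronic energy above the separated molecules at ωB97M-V/def2-TZVP//B3LYP-D3(BJ)/ma-def2-SVP (with p functions on hydrogen) in a conductor-like polarizable continuum model of acetonitrile lies 0.6 kcal/mol over the calculated value and counts as a hit.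

Now keep that saddle point and walk through the kinds of energy, one rung at a time. The first rung carries a barrier in electronic energy with zero-point energy above the separated molecules at ωB97M-V/def2-TZVP//B3LYP-D3(BJ)/ma-def2-SVP (with p functions on hydrogen) in a conductor-like polarizable continuum model of acetonitrile that comes to 14.1 kcal/mol. On the second rung you meet a barrier in enthalpy above the separated molecules at ωB97M-V/def2-TZVP//B3LYP-D3(BJ)/ma-def2-SVP (with p functions on hydrogen) in a conductor-like polarizable continuum model of acetonitrile that comes to 14.2 kcal/mol.

What is the free energy of activation? It is the quantity that enters the rate constant of the step, the height of the saddle point over the starting molecules at a given temperature and pressure.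

The third rung shows a barrier in free energy (harmonic, 1 atm) above the separated molecules at ωB97M-V/def2-TZVP//B3LYP-D3(BJ)/ma-def2-SVP (with p functions on hydrogen) in a conductor-like polarizable continuum model of acetonitrile that comes to 26.3 kcal/mol. The fourth holds a barrier in free energy (low modes after Grimme, 1 atm) above the separated molecules at ωB97M-V/def2-TZVP//B3LYP-D3(BJ)/ma-def2-SVP (with p functions on hydrogen) in a conductor-like polarizable continuum model of acetonitrile that comes to 27.2 kcal/mol. You still have one choice to make, the standard state, and it applies to both of those treatments. The first treatment then gives a barrier in free energy (harmonic, 1 M) above the separated molecules at ωB97M-V/def2-TZVP//B3LYP-D3(BJ)/ma-def2-SVP (with p functions on hydrogen) in a conductor-like polarizable continuum model of acetonitrile that comes to 24.4 kcal/mol. The second gives a barrier in free energy (low modes after Grimme, 1 M) above the separated molecules at ωB97M-V/def2-TZVP//B3LYP-D3(BJ)/ma-def2-SVP (with p functions on hydrogen) in a conductor-like polarizable continuum model of acetonitrile that comes to 25.3 kcal/mol.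

What about the method itself? Hold the structures still and put the same question to four levels. With the saddle point and the minima on both sides kept as optimised at B3LYP-D3(BJ)/ma-def2-SVP (with p functions on hydrogen), the barrier in electronic energy above the separated molecules in a conductor-like polarizable continuum model of acetonitrile comes to 5.9 kcal/mol at B3LYP-D3(BJ)/ma-def2-SVP (with p functions on hydrogen), 6.3 kcal/mol at B3LYP-D3(BJ)/def2-TZVP, 14.4 kcal/mol at ωB97X-D/def2-TZVP and 13.4 kcal/mol at ωB97M-V/def2-TZVP.

Where does the step lead? The calculation gives a -5.8 kcal/mol reaction energy in electronic energy between the minima at the two ends of the path at ωB97M-V/def2-TZVP//B3LYP-D3(BJ)/ma-def2-SVP (with p functions on hydrogen) in a conductor-like polarizable continuum model of acetonitrile. It also holds a -5.6 kcal/mol reaction energy in electronic energy between the minima at the two ends of the path at B3LYP-D3(BJ)/ma-def2-SVP (with p functions on hydrogen) in a conductor-like polarizable continuum model of acetonitrile. You also get a -6.9 kcal/mol reaction energy in electronic energy between the separate, relaxed molecules of the two sides at ωB97M-V/def2-TZVP//B3LYP-D3(BJ)/ma-def2-SVP (with p functions on hydrogen) in a conductor-like polarizable continuum model of acetonitrile. As for the energy of the whole step, the blind forecast of -3.0 kcal/mol for the reaction energy in electronic energy between the separate, relaxed molecules of the two sides at ωB97M-V/def2-TZVP//B3LYP-D3(BJ)/ma-def2-SVP (with p functions on hydrogen) in a conductor-like polarizable continuum model of acetonitrile lies 3.9 kcal/mol over the calculated value.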